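The bonds to make in `Br[C:2]#[N+:7][O-:3].Cc1ccc(/[CH:4]=[CH:1]/C)cc1>>Cc1ccc([C@@H:4]2[O:3][N:7]=[C:2](Br)[C@H:1]2C)cc1` are C2-C1 and O3-C4. As drawn, from left to right, this step is a 1,3-dipolar cycloaddition of a nitrile oxide to an alkene.

Start with the left side. In `[O-:3][N+:7]#[C:2]Br` the bromine is attached to C2, C2 is joined to N7 by a triple bond, and N7 carries O3. N7 has a formal plus charge and O3 a formal minus charge. In `C/[CH:1]=[CH:4]/c1ccc(C)cc1` the double bond runs between C1 and C4: C1 carries a methyl group, and C4 carries a benzene ring with a methyl group para to it.

Every atom of both reactants turns up in `Cc1ccc([C@@H:4]2[O:3][N:7]=[C:2](Br)[C@H:1]2C)cc1`. On the right, C1-C4 drops to a single bond, and C2-N7, drawn triple on the left, stands as a double bond. O3, N7, C2, C1 and C4 make up a new ring of five atoms in the product, with the bromine still on C2. In the transition state the reacting atoms form a ring of five atoms.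

The calculation located that saddle point and the minima on both sides of it at B3LYP-D3(BJ)/def2-SVP in gas phase. The other two levels here are single points on those structures. Anyone who reads a barrier in a paper has to ask what stands behind it. How high is the climb to this saddle point? What does a second basis set give on those structures, and what does a second functional give? How far apart do the figures lie?

What follows is electronic energy at B3LYP-D3(BJ)/def2-SVP in the gas phase, with each barrier counted from the complex of the two partners, wherever nothing else is named. The calculation puts the step at a barrier of 11.8 kcal/mol at B3LYP-D3(BJ)/def2-SVP in the gas phase, in electronic energy, above the complex of the two partners. Recomputed as a single point, the step carries a barrier of 11.9 kcal/mol at B3LYP-D3(BJ)/def2-TZVP//B3LYP-D3(BJ)/def2-SVP in the gas phase, in electronic energy, above the complex of the two partners. The other single point gives a barrier of 16.0 kcal/mol at ωB97X-D/def2-SVP//B3LYP-D3(BJ)/def2-SVP in the gas phase, in electronic energy, above the complex of the two partners.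

Now the product end of the path, in the same order. The level of the geometry gives a reaction energy of -41.4 kcal/mol at B3LYP-D3(BJ)/def2-SVP in the gas phase, in electronic energy, between the minima at the two ends of the path. The next entry is a reaction energy of -39.8 kcal/mol at B3LYP-D3(BJ)/def2-TZVP//B3LYP-D3(BJ)/def2-SVP in the gas phase, in electronic energy, between the minima at the two ends of the path. The last entry is a reaction energy of -48.8 kcal/mol at ωB97X-D/def2-SVP//B3LYP-D3(BJ)/def2-SVP in the gas phase, in electronic energy, between the minima at the two ends of the path.

Back to the barrier, and to the distance between the figures. The change of basis set comes up for comparison here. With B3LYP-D3(BJ)/def2-SVP as the reference, B3LYP-D3(BJ)/def2-TZVP//B3LYP-D3(BJ)/def2-SVP moves the barrier, counted from the complex of the two partners, by no more than 0.1 kcal/mol, in electronic energy in the gas phase: the two values count as about the same. The last comparison is the one with a different functional on the same basis set. With B3LYP-D3(BJ)/def2-SVP as the reference, ωB97X-D/def2-SVP//B3LYP-D3(BJ)/def2-SVP gives a barrier, counted from the complex of the two partners, that is 4.2 kcal/mol higher, in electronic energy in the gas phase. Outside that comparison, ωB97M-V/def2-TZVP, which benchmarks usually find more accurate, gives this step a reaction energy of -51.7 kcal/mol on the same geometries.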